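I look at the structures: `C(c1cccc(NC(=O)N[c:8]2[cH:4][c:5](C(OC)=O)ccc2CN2CCC(CC2)Cc2ccccc2)c1)#N.[CH3:3]>>c1c(cccc1C#N)NC(=O)N[C:8]1C(=CC=[C:5]([C@H:4]1[CH3:3])C(OC)=O)CN1CCC(Cc2ccccc2)CC1`. As drawn, the step is an attack of a small carbon radical on a ring carbon of a six-membered aromatic ring. The forecaster reasoned that the ring's lost aromatic character would be the main source of the barrier.

I read the drawing and commit to the atoms. C3 is the methyl carbon. C4 is a ring carbon that carries hydrogen. It stands between C5, which bears the ester group, and C8, which bears the urea nitrogen. C4-C3 is the one bond that forms, and no bond breaks.

Now the forecaster's reasoning. The forecaster expected a clearly exothermic step. It reasoned that the transition state should come early. It pictured the ring close to planar there. It judged C4 to be unusually well placed. The forecaster reasoned that the unpaired electron would be shared over C5, C8 and the ring carbon opposite C4. It expected the ester group to delocalise spin into its carbonyl. It expected the nitrogen lone pair to stabilise the adjacent radical centre. Both effects should begin to act at the transition state and should lower the barrier relative to plain benzene. The methyl radical was thought to be close to neutral in polarity, so polar effects should be small. Since the transition state should be early, only part of the product stabilisation should be felt. The forecaster concluded with one figure for the barrier. The forecaster pictured the forming bond as slightly longer than for benzene, since the barrier should be lower.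

I turn to the calculation: the scale is gas-phase electronic energy, from the separated molecules. Behind both geometries and energies stands the neural network potential OrbMol v2.

The height comes before anything else. For this addition I get a 5.6 kcal/mol barrier. The blind guess of 6.5 kcal/mol for the barrier lies 0.9 kcal/mol over the calculated value. I also note a -20.2 kcal/mol reaction energy between the isolated, relaxed molecules of both sides. The path was followed from a single starting conformer.

Next, the two ring bonds at C4. I write down a C8-C4 distance of 1.39 Å at the path's start and a C5-C4 distance of 1.39 Å at the start of the path. Then I have a C8-C4 separation of 1.41 Å at the saddle and a C5-C4 distance of 1.41 Å in the transition state. Then come a C8-C4 distance of 1.50 Å at the product end of the path and a C5-C4 distance of 1.50 Å at the path's product end.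

Now C4-C3, the new bond. I find C4-C3 measuring 1.55 Å in the path's last minimum. Against that I set a C4-C3 distance of 2.20 Å in the transition state. The forecast of 2.31 Å for C4-C3 is 0.11 Å longer than the calculated value. The potential imitates ωB97M-V/def2-TZVPD. To match DFT on similar steps, the energy of the separated reactants was raised by four tenths of a kcal/mol.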